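Which groups sit on the reacting atoms? The step as drawn is `CC(=O)N(C)c1ccc(/[C:2](=[N:1]\C)[N:6]=[N+:7]=[N-:9])cc1>>CC(=O)N(C)c1ccc(-[c:2]2[n:1](C)[n:9][n:7][n:6]2)cc1`. In the reactant, C2 carries a benzene ring, a double bond to N1 and a single bond to N6. N1 carries a methyl group. N6 is the inner end of an azide chain that runs from N6 through N7 to N9, with a formal positive charge on the central atom N7 and a formal negative charge on the terminal atom N9. Across the benzene ring from C2, in the para position, stands an amide nitrogen that bears a methyl group and an acetyl group.

As drawn, from left to right, this step is an azide-tetrazole ring closure.

What does the product contain? The molecule on the right, `CC(=O)N(C)c1ccc(-[c:2]2[n:6][n:7][n:9][n:1]2C)cc1`, is neutral and has no formal charges. Its new ring has five atoms, one carbon and four nitrogens, and runs C2, N1, N9, N7, N6 and back to C2. The two substituents of this ring stand on the neighbouring atoms C2 and N1.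

Which bonds are new, and which are gone? One bond forms: N1-N9, the new bond that closes the ring by joining the methyl-bearing nitrogen to the terminal atom of the azide chain. No bond is drawn as broken, and no atom loses a neighbour.

What becomes of the bonds around C2? N1-C2 drops to a single bond. C2-N6 gains double-bond character. N1 now has three neighbours, and N9 has two.

All energies are electronic energies in the gas phase; the geometries come from B3LYP-D3(BJ)/def2-SVP and stay the same at both levels; each reaction energy is taken between the reactant and the product, each at its lowest located minimum. This step's reaction energy reads -20.6 kcal/mol at M06-2X/def2-TZVP and -23.2 kcal/mol at ωB97M-V/def2-TZVP, a shift of -2.6 kcal/mol. Among the 401 steps counted for this class, the shift has a median of -2.4 kcal/mol, eight of ten from -2.9 kcal/mol to -2.2 kcal/mol; this step, one of those counted, lies inside that span. Given a further step of the class, take 2.4 kcal/mol off the value at M06-2X/def2-TZVP, and the result estimates that step's reaction energy at ωB97M-V/def2-TZVP; 0.5 kcal/mol is the margin (how far that span reaches from its median); the margin is on the shift between the two levels alone, not on how accurate either level is. On this step: -20.6 kcal/mol less 2.4 kcal/mol gives -23.0 kcal/mol, against -23.2 kcal/mol at ωB97M-V/def2-TZVP; the two values lie 0.2 kcal/mol apart, inside the margin.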